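`O=[C:2]=[CH:5]c1cccs1.Fc1cc(F)cc([CH:1]=[O:7])c1`

On the ketene side, a thiophene ring sits directly on C5, joined through the ring carbon next to sulfur, and C5 also carries one hydrogen. C5 is double-bonded to C2, and C2 is double-bonded in turn to the ketene oxygen, which carries no label. The whole molecule is `O=[C:2]=[CH:5]c1cccs1`. On the aldehyde side, C1 carries one hydrogen, the double-bonded O7, and a phenyl ring with two fluorine atoms. Each fluorine stands meta to the ring carbon that holds C1. That molecule is `Fc1cc(F)cc([CH:1]=[O:7])c1`.

The two molecules join at these four atoms. C5-C1 forms, linking the thiophene-bearing carbon of the ketene to the aldehyde carbon, and C2-O7 forms, linking the central ketene carbon to the aldehyde oxygen. In the same step, C5-C2 drops to a single bond and C1-O7 drops to a single bond.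

The product is `O=[C:2]1[C@H:5](c2cccs2)[C@H:1](c2cc(F)cc(F)c2)[O:7]1`. It is a lactone whose ring holds four atoms, three of them carbon and one oxygen. Going round that ring, C2 is the carbonyl carbon, still double-bonded to the oxygen it brought from the ketene and now also joined to O7, the ring oxygen. C5 stands between C2 and C1 and keeps its hydrogen and the thiophene ring. C1 stands between C5 and O7 and keeps its hydrogen and the difluorophenyl ring. The two aromatic rings end up on neighbouring ring carbons, and both of these carbons are drawn as stereocentres. The fluorine atoms stay where they were on the phenyl ring.

A card of this reaction's class is counted over 40 reactions that we have computed ourselves, each with a path that joins its two ends; each is, as drawn, a [2+2] cycloaddition of a ketene with a carbonyl compound to a beta-lactone; all of them pair a monosubstituted ketene with an aromatic aldehyde. The level is ωB97M-V/def2-TZVP//B3LYP-D3(BJ)/def2-SVP in the gas phase, the energies are electronic, and a barrier counts from the separated molecules. Eight of ten barriers of the card lie between 12.4 kcal/mol and 24.0 kcal/mol; the median is 19.0 kcal/mol. With each member left out in turn, the median of the others misses its barrier by 3.7 kcal/mol on the mean and comes within two kcal/mol for 30% of them. Made without this reaction, the estimate is 19.0 kcal/mol. Computed for this reaction itself, the barrier is 21.6 kcal/mol. This barrier lies inside the span in which eight of ten of the card's barriers lie. At 2.6 kcal/mol too low, the estimate's miss is smaller than the card's mean error of 3.7 kcal/mol. At the saddle point, for C5-C1 eight of ten of the card's reactions have 2.45 Å to 2.60 Å, the card estimates 2.54 Å, and the calculation gives 2.70 Å; for C2-O7 eight of ten of the card's reactions have 1.62 Å to 1.78 Å, the card estimates 1.70 Å, and the calculation gives 1.69 Å. As judged by how far its bonds have changed, the saddle point is early.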